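The 3-(trifluoromethyl)phenyl member is `FC(F)(F)c1cccc(S[C:3]([O:4][CH2:7][CH:1]=[CH2:2])=[S:5])c1>>FC(F)(F)c1cccc(S[C:3](=[O:4])[S:5][CH2:2][CH:1]=[CH2:7])c1`, and the 4-bromophenyl member is `Brc1ccc(S[C:3]([O:4][CH2:7][CH:1]=[CH2:2])=[S:5])cc1>>Brc1ccc(S[C:3](=[O:4])[S:5][CH2:2][CH:1]=[CH2:7])cc1`. The two reactions shown share their class: either one, taken from left to right as drawn, is a [3,3] rearrangement of an O-allylic thiono compound to the S-allylic thiolo compound, drawn as one step.

The single change between the two members lies on the aryl ring: the 3-(trifluoromethyl)phenyl member has a trifluoromethyl group meta to the ring's sulfur substituent, and the 4-bromophenyl member has a bromine atom para to that sulfur. On the left-hand side of each reaction, C3 bears the doubly bonded S5, the aryl-bearing sulfur and the oxygen O4. O4 carries an allyl chain, in which the methylene carbon C7 is joined to C1 and C1 is doubly bonded to the terminal carbon C2. On the right-hand side, the same allyl chain is attached through the other end: C2 is now the methylene carbon, bonded to S5, and C7 is the terminal alkene carbon. The new bond of the right-hand side is S5-C2, and O4-C7 is gone. C3-O4 rises to a double bond, and S5-C3 drops to a single bond. C7-C1 rises to a double bond, and C1-C2 drops to a single bond. The aryl ring is bonded to the unlabelled sulfur on C3, and that sulfur separates the ring from the atoms whose bonds change. On both sides, the ring carbon bearing the trifluoromethyl group stands four bonds from C3, and the ring carbon bearing bromine stands five bonds from C3.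

Two reaction energies within 1.0 kcal/mol of each other are too close to call; otherwise the more negative one is named as the lower; neither the kind of energy nor the medium changes: each number is an electronic reaction energy in the gas phase; for both members the reaction energy is taken between the reactant and the product, each at its lowest located minimum, right-hand side less left-hand side; the structures of reactants and products were optimised once, at B3LYP-D3(BJ)/def2-SVP, and both levels use them. For the reaction energy at B3LYP-D3(BJ)/def2-SVP the calculation returns -12.6 kcal/mol for the 3-(trifluoromethyl)phenyl member and -12.0 kcal/mol for the 4-bromophenyl member; with a difference of 0.6 kcal/mol no lower member is named. At ωB97M-V/def2-TZVP the reaction energy of the 3-(trifluoromethyl)phenyl member is -14.4 kcal/mol and that of the 4-bromophenyl member -13.1 kcal/mol; the two differ by 1.3 kcal/mol, with the 3-(trifluoromethyl)phenyl member the lower. Run the 4-bromophenyl member's reaction forwards and the 3-(trifluoromethyl)phenyl member's backwards, on paper: the energy of that exchange is the 4-bromophenyl member's reaction energy less the 3-(trifluoromethyl)phenyl member's. Putting ωB97M-V/def2-TZVP in place of B3LYP-D3(BJ)/def2-SVP shifts the 3-(trifluoromethyl)phenyl member's reaction energy by -1.8 kcal/mol and the 4-bromophenyl member's by -1.1 kcal/mol; with its sign, the difference is +0.6 kcal/mol before and +1.3 kcal/mol after the change, 0.7 kcal/mol apart. For this class the count runs over 155 pairs, which draw on 135 reactions: this change of level shifts a reaction energy by 1.5 kcal/mol and the difference within a pair by 0.4 kcal/mol, median sizes; in eight pairs out of ten the difference changes by at most 0.7 kcal/mol; of 72 pairs with a lower member at B3LYP-D3(BJ)/def2-SVP, that member is still the lower at ωB97M-V/def2-TZVP in 58, the other one in none, and the call is too close in 14; this pair was itself counted for the class. Looking ahead to the next pair of this class, take the difference at ωB97M-V/def2-TZVP to be its value at B3LYP-D3(BJ)/def2-SVP: within 0.7 kcal/mol of that value eight times out of ten; the ranking is kept in 58 of 72 ranked pairs; for a single reaction energy the median shift is 1.5 kcal/mol: at least twice a difference's 0.4 kcal/mol; agreement between the two settings is counted; the accuracy of either level is a separate matter. Held against that rule, this pair's difference changes by 0.7 kcal/mol, within the rule's 0.7 kcal/mol; no ranking can be given at B3LYP-D3(BJ)/def2-SVP; at ωB97M-V/def2-TZVP the 3-(trifluoromethyl)phenyl member is the lower.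

How often such an estimate holds was counted on some computed cases of the class; for further cases it may hold less often.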